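We begin at the reactant end of the path, with both molecules on the board and each bond as drawn, and we write the whole step out: `C[N-:5][N+:9]#[C:3]c1ccccc1.CS[C:6]#[CH:2]>>CS[c:6]1[n:5](C)[n:9][c:3](-c2ccccc2)[cH:2]1`. As drawn, from left to right, this step is a 1,3-dipolar cycloaddition of a nitrile imine to an alkyne.

Let us take the left-hand molecule atom by atom. N5 carries a methyl group and a formal negative charge, N9 carries a formal positive charge, and C3 carries the phenyl ring. N5 is bonded to N9, and N9 is joined to C3 by a triple bond as drawn. The partner has a triple bond between C6 and C2. C6 bears the methylthio group and C2 bears a hydrogen.

Now the right-hand side. The product as drawn holds a five-membered ring with two nitrogens and three carbons. Reading the labels across the arrow, we find C3 bonded to C2 and N5 bonded to C6, and these are the two bonds that form. The methyl group stays on N5, the sulfur stays on C6, the phenyl ring stays on C3, and N9 stays bonded to N5.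

We fix how to read the numbers that come. Unless the sentence names something else, read every energy as electronic energy at B3LYP-D3(BJ)/def2-SVP in the gas phase and every barrier as measured from the complex of the two partners. The bond orders are of Wiberg's kind, in the IAO basis.

We look at the two pairs of atoms on the board, C3 with C2 and N5 with C6. 1% of the way along the stretch of the path in which the bonds change, the electronic energy at B3LYP-D3(BJ)/def2-SVP in the gas phase lies 5.7 kcal/mol above the complex of the two partners; C3-C2 measures 2.57 Å (bond order 0.08), N5-C6 measures 2.75 Å (0.06).

How high is the top of the climb? The climb comes out, in the calculation, as a 7.8 kcal/mol barrier at B3LYP-D3(BJ)/def2-SVP in the gas phase, in electronic energy, above the complex of the two partners. Beside it we write a 9.5 kcal/mol barrier at ωB97M-V/def2-TZVP//B3LYP-D3(BJ)/def2-SVP in the gas phase, in electronic energy, above the complex of the two partners.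

Where on the path does that top lie? The transition state is reached at 19% of the stretch of the path in which the bonds change.

How far have the new bonds come at that spot? The two forming bonds have made 15% of their change in bond order at the transition state, on average: by that measure (under 40% early, over 60% late) it is early; where it lies on the way, in per cent of the stretch, is another measure.

Do C3-C2 and N5-C6 change together or one after the other? Along the path C3-C2 changes before N5-C6. On the board we mark two places: C3-C2 reaches half of its change at 42% of the stretch of the path in which the bonds change, and N5-C6 reaches half of its change at 58% of that stretch. The path runs in one stage.

We go back to the two pairs of atoms, C3 with C2 and N5 with C6. 98% of the way along the stretch of the path in which the bonds change, the electronic energy at B3LYP-D3(BJ)/def2-SVP in the gas phase lies 82.2 kcal/mol below the complex of the two partners; C3-C2 measures 1.46 Å (bond order 1.23), N5-C6 measures 1.44 Å (1.16). The point at 98% of that stretch is not the path's end: its energy stands 24.6 kcal/mol above the minimum at the product end of the path. The step comes out with a -106.8 kcal/mol reaction energy at B3LYP-D3(BJ)/def2-SVP in the gas phase, in electronic energy, between the minima at the two ends of the path.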